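`C[N+:1](C)([O-:3])[CH2:2][CH2:8]C1CCC1`

Notes from the drawing: N1 carries two methyl groups, O3 and the methylene carbon C2, with a formal plus on N1 and a formal minus on O3. Next along the chain, C2 is joined to C8, a second methylene carbon that bears the cyclobutyl ring and two hydrogens, one of them named H8. The step as drawn: `C[N+:1](C)([O-:3])[CH2:2][CH2:8]C1CCC1>>C[N:1](C)[OH:3].C1CC([CH:8]=[CH2:2])C1`. As drawn, from left to right, this step is a Cope elimination. The reactant is the neutral amine oxide `C[N+:1](C)([O-:3])[CH2:2][CH2:8]C1CCC1`, and the atoms that matter run O3, N1, C2, C8, H8 along one connected path. H8-O3 forms. H8-C8 breaks. C2-N1 breaks. One molecule becomes two. The first is the hydroxylamine `C[N:1](C)[OH:3]`, where N1 has lost its formal charge and O3 now bears the former H8. The second is vinylcyclobutane `[CH2:2]=[CH:8]C1CCC1`, where C8-C2 rises to a double bond, leaving C2 as a methylene end and C8 with one hydrogen. On geometries from B3LYP-D3(BJ)/def2-SVP throughout: electronic energies in the gas phase, with barriers from the reactant at its lowest located minimum. This step's barrier is 19.4 kcal/mol at B3LYP-D3(BJ)/def2-SVP and 21.8 kcal/mol at B3LYP-D3(BJ)/def2-TZVP: it moves by +2.4 kcal/mol. Of its class 81 steps are computed alike: for them that move has a median of +2.8 kcal/mol, and eight of ten lie between +1.5 kcal/mol and +3.7 kcal/mol: this step lies inside that span. For a next step of this class computed alike, add the class's median to its barrier at B3LYP-D3(BJ)/def2-SVP and allow 1.3 kcal/mol either way for the barrier at B3LYP-D3(BJ)/def2-TZVP: in the class itself that held for eight of ten or more of the steps. The bare distance between this step's two barriers is 2.4 kcal/mol; the median puts the sum at 22.2 kcal/mol, a distance of 0.4 kcal/mol: within the allowance. This step is one of the 81 steps counted.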